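Before trusting any number, what exactly is drawn? The step is `N#CC[C:8](/[CH:5]=[CH:1]/CCCC[CH:3]=[CH2:4])=[CH2:6]>>N#CC[C:8]1=[CH:5][C@H:1]2CCCC[C@@H:3]2[CH2:4][CH2:6]1`. C8 carries a methylene group bearing the cyano group, and it also carries the methylene end C6. C5 stands next to C8, joined by its double bond to C1. A chain of four methylene groups links C1 to C3, and C3 is joined by its double bond to the methylene end C4.

The step drawn here, read from left to right, is an intramolecular Diels-Alder reaction.

What must change? Two bonds form, C1-C3 and C6-C4. C1-C5 drops to a single bond, C8-C6 drops to a single bond, C3-C4 drops to a single bond, and C5-C8 rises to a double bond. The product holds two six-membered rings that share C1 and C3. The ring fusion at the saddle point is trans.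

The saddle point and the minima on both sides were optimised at B3LYP-D3(BJ)/def2-SVP, and every other level here is a single point on those structures. How high is the barrier at each level, and how far apart do the levels stand?

The setting, unless another is named: electronic energy, B3LYP-D3(BJ)/def2-SVP, the gas phase, with a barrier measured from the reactant at its lowest located minimum. The level of the optimisation itself gives a barrier of 19.8 kcal/mol in electronic energy above the reactant at its lowest located minimum at B3LYP-D3(BJ)/def2-SVP in the gas phase. What does a second level give? The first single point comes to a barrier of 26.3 kcal/mol in electronic energy above the reactant at its lowest located minimum at B3LYP/def2-SVP//B3LYP-D3(BJ)/def2-SVP in the gas phase. A third level brings a barrier of 25.4 kcal/mol in electronic energy above the reactant at its lowest located minimum at M06-2X/def2-TZVP//B3LYP-D3(BJ)/def2-SVP in the gas phase. The next single point has a barrier of 23.6 kcal/mol in electronic energy above the reactant at its lowest located minimum at ωB97X-D/def2-SVP//B3LYP-D3(BJ)/def2-SVP in the gas phase. The last one has a barrier of 26.7 kcal/mol in electronic energy above the reactant at its lowest located minimum at ωB97X-D/def2-TZVP//B3LYP-D3(BJ)/def2-SVP in the gas phase.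

Does the other end of the step need the same care? The optimisation level gives a reaction energy of -43.1 kcal/mol in electronic energy between the reactant and the product, each at its lowest located minimum at B3LYP-D3(BJ)/def2-SVP in the gas phase. The first single point comes to a reaction energy of -38.8 kcal/mol in electronic energy between the reactant and the product, each at its lowest located minimum at B3LYP/def2-SVP//B3LYP-D3(BJ)/def2-SVP in the gas phase. The third level brings a reaction energy of -42.6 kcal/mol in electronic energy between the reactant and the product, each at its lowest located minimum at M06-2X/def2-TZVP//B3LYP-D3(BJ)/def2-SVP in the gas phase. The next single point has a reaction energy of -51.1 kcal/mol in electronic energy between the reactant and the product, each at its lowest located minimum at ωB97X-D/def2-SVP//B3LYP-D3(BJ)/def2-SVP in the gas phase. The last one has a reaction energy of -44.5 kcal/mol in electronic energy between the reactant and the product, each at its lowest located minimum at ωB97X-D/def2-TZVP//B3LYP-D3(BJ)/def2-SVP in the gas phase.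

What separates each barrier from that of the optimisation level, taken in the same order? For the first single point the difference is the dispersion term alone: at B3LYP-D3(BJ)/def2-SVP, in electronic energy, the D3(BJ) dispersion term lowers the barrier, counted from the reactant at its lowest located minimum, by 6.5 kcal/mol. Next, in electronic energy in the gas phase, the change from B3LYP-D3(BJ)/def2-SVP to M06-2X/def2-TZVP//B3LYP-D3(BJ)/def2-SVP raises the barrier, counted from the reactant at its lowest located minimum, by 5.6 kcal/mol. Then, in electronic energy in the gas phase, the change from B3LYP-D3(BJ)/def2-SVP to ωB97X-D/def2-SVP//B3LYP-D3(BJ)/def2-SVP raises the barrier, counted from the reactant at its lowest located minimum, by 3.8 kcal/mol. Finally, in electronic energy in the gas phase, the change from B3LYP-D3(BJ)/def2-SVP to ωB97X-D/def2-TZVP//B3LYP-D3(BJ)/def2-SVP raises the barrier, counted from the reactant at its lowest located minimum, by 6.9 kcal/mol.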